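The bonds to be made and broken go by atom label here, and this drawing carries those labels: `[CH:1]#[N+:3][NH-:5].C[C:2](C)=[CH:4]C#N>>C[C:2]1(C)[CH:1]=[N:3][NH:5][C@@H:4]1C#N`. The step drawn here, read from left to right, is a 1,3-dipolar cycloaddition of a nitrile imine to an alkene.

The nitrile imine, `[CH:1]#[N+:3][NH-:5]`, is a chain of three heavy atoms: C1, N3 and N5. C1 carries one hydrogen and is joined to N3 by a triple bond. N3 carries no hydrogen and bears a formal positive charge. N5 carries one hydrogen and bears a formal negative charge, and the molecule as a whole is neutral. The alkene, `C[C:2](C)=[CH:4]C#N`, has its double bond between C2 and C4. C2 bears two methyl groups and no hydrogen. C4 bears one hydrogen and a cyano group.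

Two bonds have to be made, C1-C2 and N5-C4. C1-C2 joins the hydrogen-bearing carbon of the nitrile imine to the alkene carbon with the two methyl groups. N5-C4 joins the negatively charged nitrogen to the alkene carbon with the cyano group. As drawn, no atom is lost from either molecule, and every hydrogen stays on the atom that carries it. Two existing bonds change order instead: C1-N3 drops to a double bond, and C2-C4 drops to a single bond. N3-N5 is drawn as a single bond on both sides.

The product, `C[C:2]1(C)[CH:1]=[N:3][NH:5][C@@H:4]1C#N`, is a neutral five-membered ring, closed by the two new bonds. C2 now has four carbon neighbours, and C4, with its hydrogen, its cyano group, N5 and C2, is a stereocentre, drawn in one configuration.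

Counted from the separated molecules; in this class two molecules meet at the saddle point; all at B3LYP-D3(BJ)/def2-SVP, geometries and harmonic frequencies too, as ideal gases at 298.15 K and 1 atm each. A Gibbs free energy of activation adds to the electronic barrier the changes in zero-point energy, thermal enthalpy and, times minus the temperature, entropy. The barrier goes from 5.1 kcal/mol in electronic energy to 18.6 kcal/mol in free energy: by +13.5 kcal/mol. The entropy term alone comes to +12.8 kcal/mol: at the saddle point two molecules move as one unit, and free motion has turned into vibration. In the 176 reactions counted for this class the median correction is +13.2 kcal/mol, four in five from +12.5 kcal/mol to +14.3 kcal/mol; here it lies inside that range. Adding 13.2 kcal/mol to the electronic barrier of each of these reactions gave the one in free energy to within 1.1 kcal/mol in at least four cases in five: the margin to keep. Here: 5.1 kcal/mol plus 13.2 kcal/mol makes 18.3 kcal/mol, against 18.6 kcal/mol computed: 0.3 kcal/mol apart, inside the margin.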